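In `C/[N:1]=[N+:7](\C)[N-:5]c1cccc(F)c1.C[C:3]#[CH:6]>>C[N:1]1[N:7](C)[N:5](c2cccc(F)c2)[C:3](C)=[CH:6]1`, two new bonds have to be made, N1-C6 and N5-C3, and every bond drawn on the left survives on the right. The step drawn here, read from left to right, is a 1,3-dipolar cycloaddition of an azimine to an alkyne. The azimine, `C/[N:1]=[N+:7](\C)[N-:5]c1cccc(F)c1`, is an open chain of three nitrogen atoms, with N7 in the middle between N1 and N5. N1 is an end atom of the chain: it carries a methyl group and is joined to N7 by a double bond. N7 carries another methyl group and the formal positive charge, and a single bond joins it to N5. N5, the opposite end atom, carries the formal negative charge and an aryl group, a phenyl ring with one fluorine atom placed meta to the ring carbon bonded to N5. The alkyne, `[CH:6]#[C:3]C`, is propyne: C3 and C6 are joined by a triple bond, C3 carries a methyl group, and C6 is the terminal carbon with one hydrogen. Each end of the nitrogen chain bonds to one end of the triple bond. N1, with its methyl group, bonds to C6, the carbon with the hydrogen; N5, with its aryl group, bonds to C3, the carbon with the methyl group. In the same step N1-N7 drops to a single bond and C6-C3 drops to a double bond. N7-N5 is drawn as a single bond on both sides. New in `C[C:3]1=[CH:6][N:1](C)[N:7](C)[N:5]1c1cccc(F)c1` is a five-membered ring of three nitrogen and two carbon atoms, closed by N1-C6 and N5-C3 and drawn with no formal charges. N1, N7 and N5 now each have three single bonds, and C3 and C6 hold their methyl group and hydrogen on the ring double bond. Both barriers count from the separated molecules, at B3LYP-D3(BJ)/def2-SVP, with geometries and harmonic frequencies of that level, as ideal gases at 298.15 K and 1 atm each; in this class two molecules meet at the saddle point. The Gibbs free energy of activation is the electronic barrier plus the changes in zero-point energy and thermal enthalpy, plus the entropy term, which is minus the temperature times the change in entropy. This reaction's barrier: 11.7 kcal/mol in electronic energy, 24.2 kcal/mol in free energy; the correction is +12.5 kcal/mol. Two molecules become one unit at the saddle point, so free motion turns into vibration: the entropy term alone comes to +11.9 kcal/mol. In the 338 reactions counted for this class the median correction is +13.7 kcal/mol, four in five from +12.1 kcal/mol to +14.7 kcal/mol; here it lies inside that range. Adding 13.7 kcal/mol to the electronic barrier of each of these reactions gave the one in free energy to within 1.6 kcal/mol in at least four cases in five: the margin to keep. This reaction's own sum, 25.4 kcal/mol, misses the computed 24.2 kcal/mol by 1.2 kcal/mol: inside the margin.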